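`COC(=O)[C:4]1=[C:2](C(F)(F)F)[O:10][C:3](=[O:8])[C:5]1=[O:7]`

A trifluoromethyl group sits on C2 and a methyl ester group sits on C4 in the reaction `COC(=O)[C:4]1=[C:2](C(F)(F)F)[O:10][C:3](=[O:8])[C:5]1=[O:7]>>COC(=O)[C:4]([C:2](C(F)(F)F)=[O:10])=[C:5]=[O:7].[C-:3]#[O+:8]`. C2 and C4 are the two ends of the carbon-carbon double bond of the ring, and C2 also carries the ring oxygen O10. C3 and C5 are the two carbonyl carbons of the ring: C3 bears O8 and stands between O10 and C5, while C5 bears O7 and stands between C3 and C4. As drawn, from left to right, this step is a loss of carbon monoxide from a furan-2,3-dione to an alpha-oxoketene.

The reactant `COC(=O)[C:4]1=[C:2](C(F)(F)F)[O:10][C:3](=[O:8])[C:5]1=[O:7]` is a five-membered ring of four carbons and one oxygen, and the ring runs C2, O10, C3, C5, C4 and back to C2. All five ring atoms carry labels in the drawing. The carbon of the trifluoromethyl group and the carbonyl carbon of the ester group carry none, and both groups stay where they are, on C2 and on C4, in the product `COC(=O)C(=C=O)C(=O)C(F)(F)F`. The second product, `[C-:3]#[O+:8]`, is carbon monoxide, and it consists of C3 and O8.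

Two ring bonds break: O10-C3 and C3-C5. These are the two bonds that hold C3 in the ring, and C3 leaves with O8 attached. The drawing marks no new bond between separate atoms. What remains of the ring is an open chain that runs from O10 through C2 and C4 to C5, with O7 at its end. O10-C2, a single bond in the ring, rises to a double bond, and C2 becomes a ketone carbon that holds the trifluoromethyl group. C4-C2 drops to a single bond. C5-C4 rises to a double bond, and C4, C5 and O7 form the ketene unit, with C4 still bearing the methyl ester group. C3-O8, a double bond in the ring, rises to a triple bond. C5-O7 is drawn as a double bond on both sides. C4 and C2 each keep three neighbours, C5 goes from three neighbours to two, and C3 goes from three neighbours to one. The step has one molecule on the left and two on the right.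

How far a bond has come means the share that it has made of its change in Wiberg bond order between the path's two ends; energies are electronic, at B3LYP-D3(BJ)/def2-SVP, in the gas phase, counted from the minimum at the reactant end of the path. The barrier comes to 23.8 kcal/mol, the reaction energy to +10.4 kcal/mol. The saddle point in numbers: O10-C3 2.09 Å (bond order 0.22) and C3-C5 2.04 Å (bond order 0.39). 67%: so far, on the mean, the two breaking bonds have come at the saddle point; over 158 steps of the class, computed alike, the median is 69%, and the middle eight tenths run from 65% to 74%: this step lies inside that span. Halved at the median of their reaction energies, +18.8 kcal/mol, these steps show a median of 67% at the saddle points of the less uphill half and of 72% in the other half: in this class the bonds have come less far at the saddle points of the less uphill steps; this step is of the less uphill half. Its class beside two others computed alike, in the order of their median reaction energies; each gives that median and the median of how far the bonds have come at the saddle points: 120 steps of the kind a 1,3-dipolar cycloaddition of an azomethine imine to an alkene: -37.5 kcal/mol, 31%; 36 steps of the kind a transfer of two hydrogens from an amine borane to an imine: -19.1 kcal/mol, 38%; this step's own class, 158 steps: +18.8 kcal/mol, 69%. Of every 100 steps of this step's class 78 have the bond in O10-C3's place further along at the saddle point, 0 the one in C3-C5's place, and in 22 the two are level or no call can be made; in this step O10-C3 is the further along. In this step's class the bonds have come within 5 points of the class's median in eight of ten or more of the steps: so much to allow for on a next step of the class; less far the less uphill that next step is.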